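I take the drawing whole: `COC(=O)C[N:5]=[N+:2]=[N-:1].C[C:4](CO)=[CH2:3]>>COC(=O)C[N:5]1[N:2]=[N:1][CH2:3][C@:4]1(C)CO`. I read the left side. N5 is the azide nitrogen that carries the substituent, a methylene group joined to an ester group. The ester group stands one carbon away from N5. N2 sits in the middle of the chain and bears the formal plus charge. N1 is the open end, with the formal minus charge and no substituent. In the alkene, C3 is a bare methylene end. C4 bears a methyl group and a hydroxymethyl group. The hydroxyl group stands one carbon away from C4. So both substituents of the alkene stand on one carbon, and the substituent of the azide stands on one terminal nitrogen.

Now the right side. The product as drawn holds a five-membered ring. Its members are N5, N2, N1, C3 and C4. Two bonds form: N5-C4 and N1-C3. Thus N5, the nitrogen with the substituent, ends on C4, the carbon with the methyl and hydroxymethyl groups, and N1 ends on the bare C3. N5-N2 drops to a single bond. C4-C3 drops to a single bond. N2-N1 stands double on both sides as drawn. C4 ends up with four different neighbours, and the drawing gives it one configuration. The step drawn here, read from left to right, is a 1,3-dipolar cycloaddition of an azide to an alkene.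

The new bonds are N5-C4 and N1-C3. Now I need numbers, so I fix my terms. Unless something else is named, barriers are counted from the complex of the two partners and given in electronic energy, in the gas phase, at B3LYP-D3(BJ)/def2-SVP. The bond orders are of Wiberg's kind, in the IAO basis and the charges are IAO charges.

I commit to watching four atoms: N5 and C4, N1 and C3. In the calculation, the point at 4% of the stretch of the path in which the bonds change has an electronic energy at B3LYP-D3(BJ)/def2-SVP in the gas phase of 12.4 kcal/mol above the complex of the two partners, with 2.55 Å for N5-C4 (bond order 0.05), 2.55 Å for N1-C3 (0.07). Where does the transition state lie? The transition state lies at 40% of the stretch of the path in which the bonds change. How high does it stand? The calculation gives a 19.1 kcal/mol barrier at B3LYP-D3(BJ)/def2-SVP in the gas phase, in electronic energy, above the complex of the two partners. Beside it stands a 22.9 kcal/mol barrier at ωB97M-V/def2-TZVP//B3LYP-D3(BJ)/def2-SVP in the gas phase, in electronic energy, above the complex of the two partners. How far have the bond changes come there? Judged by how far the bond changes have come at the transition state, 32% on average (under 40% early, over 60% late), the transition state is early; the per cent of the stretch says where it lies on the way, which is another measure. Along the path the bonds change in one stage.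

I return to N5-C4 and N1-C3. Then the point at 76% of the stretch of the path in which the bonds change has an electronic energy at B3LYP-D3(BJ)/def2-SVP in the gas phase of 3.5 kcal/mol above the complex of the two partners, with 1.92 Å for N5-C4 (bond order 0.64), 1.65 Å for N1-C3 (0.86). At 76% of that stretch the path is not yet at its end: the energy there lies 27.4 kcal/mol above the minimum at the product end of the path. The step has a -23.9 kcal/mol reaction energy at B3LYP-D3(BJ)/def2-SVP in the gas phase, in electronic energy, between the minima at the two ends of the path.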